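The bonds to be made and broken are named by the labels of `C=C[CH2:6][C:3](=[C:7]=N)[NH2:2]>>[H]/N=[C:7](\[C-:3]=[NH2+:2])[CH2:6]C=C`: C6-C7 forms and C6-C3 breaks. In this step, as in every member of its class, a carbon-carbon bond forms, a carbon-carbon bond breaks, a carbon-nitrogen single bond becomes a double bond and a carbon-carbon double bond becomes a single bond; the members are steps that start from one molecule, all from a public data set and recomputed here. For the class it counts which bonds change and which of them share an atom, nothing else in the molecule; no member has more than 10 non-hydrogen atoms. The reactant is an open chain with two cumulated double bonds, one between C3 and C7 and one between C7 and an unlabelled nitrogen that carries a single hydrogen. C3 bears the amino group, whose nitrogen is N2, and the methylene carbon C6. C7 has no substituent beyond its two double bonds. C6 carries a vinyl group, which ends in a methylene carbon of its own, and among the reacting atoms it is bonded to C3 alone. The three labelled carbons and N2 are the four reacting atoms. At the saddle point C3, C6 and C7 form a three-membered ring, with N2 outside it. C3-N2 rises to a double bond and C3-C7 drops to a single bond. New in the product is the attachment of the methylene carbon C6, with its vinyl group, to C7, which now bears C3, C6 and the nitrogen with its hydrogen. C3 now has two neighbours, N2 and C7, carries no hydrogen and has a formal negative charge, while N2 has two hydrogens and a formal positive charge. Both barriers count from the minimum at the reactant end of the path, at B3LYP-D3(BJ)/def2-SVP in the gas phase, with geometries and harmonic frequencies of that level; in this class one molecule passes through the saddle point. To the electronic barrier is added the change in zero-point energy, the energy that a molecule's vibrations keep even at absolute zero. With zero-point energy the barrier of this step reads 44.8 kcal/mol, in electronic energy 46.3 kcal/mol: they differ by the correction, -1.5 kcal/mol. -2.0 kcal/mol is the median correction over 110 of the class's steps, and -2.6 kcal/mol to -1.6 kcal/mol holds four in five of them; the step told here lies over that range. An estimate for a further step of the class: its electronic barrier with 2.0 kcal/mol taken off, give or take 0.6 kcal/mol; at least four counted steps in five bear that out. What the median correction gives here, 44.3 kcal/mol, misses the computed 44.8 kcal/mol by 0.5 kcal/mol: inside the margin; the margin is the longer of that range's two sides from the median, so a step beyond the end nearer the median can still lie inside it.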